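`C[N:7]([C:8](c1cccc(Cl)c1)=[O:4])[SiH:9](C)C>>C/[N:7]=[C:8](\c1cccc(Cl)c1)[O:4][SiH:9](C)C`

`C[N:7]([CH:8]=[O:4])[SiH:9](C)C>>C/[N:7]=[CH:8]/[O:4][SiH:9](C)C`

The two reactions drawn here belong to one class: read from left to right, each is a 1,3-shift of a silyl group from nitrogen to oxygen.

One thing differs between the two drawings: the group on C8 is a 3-chlorophenyl ring in the 3-chlorophenyl member and a hydrogen atom in the hydrogen member. Each reactant is an amide. C8 has a double bond to O4 and a single bond to N7, and N7 carries a methyl group and a dimethylsilyl group, attached through Si9. That silicon holds one hydrogen and two methyl groups. The hydrogen member starts from a formamide, the 3-chlorophenyl member from a benzamide with its chlorine meta to the ring carbon bonded to C8.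

The bond changes are the same in both reactions. Si9-O4 forms and Si9-N7 breaks. N7-C8 rises to a double bond, and C8-O4 drops to a single bond.

The changed group sits on C8, the atom between N7 and O4, and its own bond to C8 stays in place across the arrow. That puts it next to both atoms whose bond to silicon changes: N7 loses one and O4 gains one.

Each product is a silyl imidate. N7 keeps its methyl group, and O4 links C8 to the dimethylsilyl group.

Two barriers that lie 1.0 kcal/mol or less apart count as too close to call; both members' barriers are counted from the reactant at its lowest located minimum; the barriers are told at B3LYP-D3(BJ)/def2-SVP, in the gas phase, all of them; the geometries come from B3LYP-D3(BJ)/def2-SVP for both kinds of energy, the harmonic frequencies from the same level; zero-point-corrected means that the zero-point energy of the harmonic vibrations is added to the electronic energy.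

In electronic energy one finds a barrier of 14.4 kcal/mol for the 3-chlorophenyl member and of 20.0 kcal/mol for the hydrogen member; between the two lies a gap of 5.6 kcal/mol, the 3-chlorophenyl member being the lower.

The barriers in the zero-point-corrected energy are 13.9 kcal/mol for the 3-chlorophenyl member and 19.6 kcal/mol for the hydrogen member: the 3-chlorophenyl member has the lower one, by 5.7 kcal/mol.

The change from electronic energy to the zero-point-corrected energy moves the 3-chlorophenyl member's barrier by -0.5 kcal/mol and the hydrogen member's by -0.4 kcal/mol; with its sign, as the hydrogen member's barrier less the 3-chlorophenyl member's, the gap reads +5.6 kcal/mol and then +5.7 kcal/mol: a move of 0.1 kcal/mol.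

Over 244 counted pairs, made of 171 reactions of this class, the same change of the kind of energy moves a barrier by 0.5 kcal/mol in the median and a pair's gap by 0.2 kcal/mol, sizes without sign; eight of ten gaps move by 0.3 kcal/mol or less; where the gap is called in electronic energy, in 162 pairs, the order holds in the zero-point-corrected energy in 151, turns in none and is too close to call in 11; this pair is among those counted.

With a further pair of the class in view, what the gap is in electronic energy serves as the estimate in the zero-point-corrected energy, and 0.3 kcal/mol is what eight of ten keep within; a single barrier is another matter: its median move, 0.5 kcal/mol, is at least twice the gap's, 0.2 kcal/mol; the 0.3 kcal/mol comes from the spread of the gaps' moves and holds nothing of the error of the harmonic treatment.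

Here the gap moves by 0.1 kcal/mol and so lies within the 0.3 kcal/mol that eight of ten keep; and the order stands: the lower barrier is the 3-chlorophenyl member's in electronic energy and in the zero-point-corrected energy.

How often such an estimate holds was counted on some computed cases of the class; for further cases it may hold less often.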